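`O=[C:5]1[O:9][CH2:4][CH:3]=[CH:1][C@H:8]1C1CC1>>O=[C:5]=[O:9].C1CC1/[CH:8]=[CH:1]/[CH:3]=[CH2:4]`

`O=[C:5]1[O:9][CH2:4][CH:3]=[CH:1][C@H:8]1c1ccccn1>>O=[C:5]=[O:9].c1ccc(/[CH:8]=[CH:1]/[CH:3]=[CH2:4])nc1`

As drawn, from left to right, either reaction is a retro-hetero-Diels-Alder loss of carbon dioxide from a 3,6-dihydro-2-pyranone to a diene.

The cyclopropyl member and the 2-pyridyl member start from the same kind of ring: a six-membered cyclic ester with one ring oxygen and one carbon-carbon double bond. Around the ring, the carbonyl carbon C5 is joined to the ring oxygen O9, O9 to the methylene carbon C4, C4 to C3, C3 by the double bond to C1, C1 to C8, and C8 to C5. In both reactions two bonds break, C8-C5 and C4-O9, and no bond forms between atoms that were unconnected. C8-C1, C3-C4 and O9-C5 each rise to a double bond, and C1-C3 drops to a single bond. The one group that is changed stands on the stereocentre C8, directly on a reacting atom: a cyclopropyl ring in the cyclopropyl member, and in the 2-pyridyl member a pyridine ring attached through the carbon next to its nitrogen. The products are carbon dioxide, made up of C5, O9 and the carbonyl oxygen, and an open-chain diene with the carbon chain C8, C1, C3, C4, which has a trans double bond at C8-C1, the changed group on C8 and a methylene end at C4.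

The numbers compared are electronic energies in the gas phase; no lower barrier is named where the two lie within 1.0 kcal/mol; the geometries come from B3LYP-D3(BJ)/def2-SVP for both levels; both members' barriers are counted from the reactant at its lowest located minimum. The cyclopropyl member comes to a barrier of 38.8 kcal/mol at B3LYP-D3(BJ)/def2-SVP, the 2-pyridyl member to one of 36.6 kcal/mol: the two lie 2.2 kcal/mol apart, and the 2-pyridyl member has the lower barrier. At ωB97M-V/def2-TZVP one finds a barrier of 44.3 kcal/mol for the cyclopropyl member and of 42.8 kcal/mol for the 2-pyridyl member; between the two lies a gap of 1.5 kcal/mol, the 2-pyridyl member being the lower. Set against B3LYP-D3(BJ)/def2-SVP, ωB97M-V/def2-TZVP moves the cyclopropyl member's barrier by +5.5 kcal/mol and the 2-pyridyl member's by +6.2 kcal/mol; taken as the 2-pyridyl member's barrier less the cyclopropyl member's, the gap is -2.2 kcal/mol at B3LYP-D3(BJ)/def2-SVP and -1.5 kcal/mol at ωB97M-V/def2-TZVP, a move of 0.7 kcal/mol. With 387 pairs of 306 reactions of this class counted, the same change of level moves a barrier by 5.7 kcal/mol in the median and a pair's gap by 0.6 kcal/mol, sizes without sign; eight of ten gaps move by 1.3 kcal/mol or less; 267 of the pairs have a gap that is called at B3LYP-D3(BJ)/def2-SVP: at ωB97M-V/def2-TZVP the order is kept in 226 of these, turned round in none and too close to call in 41; this pair is among those counted. Where a further pair of the class comes in, carry the gap over from B3LYP-D3(BJ)/def2-SVP to ωB97M-V/def2-TZVP unchanged and allow 1.3 kcal/mol, which covers eight cases of ten; a single barrier is another matter: its median move, 5.7 kcal/mol, is at least twice the gap's, 0.6 kcal/mol; how true either level is lies outside these numbers. Worked on this pair: a move of 0.7 kcal/mol, within the 1.3 kcal/mol that eight of ten keep; the pair's order holds: the 2-pyridyl member has the lower barrier at B3LYP-D3(BJ)/def2-SVP and at ωB97M-V/def2-TZVP.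

How often such an estimate holds was counted on some computed cases of the class; for further cases it may hold less often.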